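`C[C:2]1=[N+:8]([CH3:6])[C@@H]1[C-:5]=O`

C6-C5 has to be made and C6-N8 broken in `C[C:2]1=[N+:8]([CH3:6])[C@@H]1[C-:5]=O>>C[C:2]1=[N:8]C1[C:5](=O)[CH3:6]`: how high is the barrier of this step, and what margin goes with it for a further step with the same bond changes? A carbon-carbon bond forms and a carbon-nitrogen bond breaks: this step and the other members of its class, steps that start from one molecule, taken from a public data set and computed anew, share this pattern of bonds. For the class it counts which bonds change and which of them share an atom, nothing else in the molecule; no member has more than 10 non-hydrogen atoms.

The reactant is a neutral molecule drawn with two formal charges, and it is built on a three-membered ring of two carbons and one nitrogen. Within that ring a double bond joins C2 to N8. N8 carries the formal positive charge, and its substituent outside the ring is the methyl group C6. C2 bears a further methyl group. The third ring atom is an unlabelled carbon with one hydrogen, a stereocentre as drawn, and its substituent is C5, a carbon double-bonded to oxygen that carries the formal negative charge. N8 and C5 are linked through this ring carbon. The product has no formal charges, and N8 bears no group outside the ring. The new bond is C6-C5, and C5 now bears the methyl group C6, the oxygen and the ring carbon, which makes an acetyl group on that carbon.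

One level throughout, B3LYP-D3(BJ)/def2-SVP, gas phase, geometries and harmonic frequencies included; in this class one molecule passes through the saddle point; each barrier is taken from the minimum at the reactant end of the path. The energy that vibrations keep at absolute zero, the zero-point energy, differs between starting point and saddle point: that difference is added to the electronic barrier. For this step the calculation gives 17.2 kcal/mol in electronic energy and 15.6 kcal/mol with zero-point energy: its correction is -1.6 kcal/mol. -1.7 kcal/mol is the median correction over 135 of the class's steps, and -2.8 kcal/mol to -1.0 kcal/mol holds four in five of them; the step told here lies inside that range. Taking 1.7 kcal/mol off the electronic barrier of each of these steps gave the one with zero-point energy to within 1.1 kcal/mol in at least four cases in five: the margin to keep. Tried on this step: 17.2 kcal/mol with 1.7 kcal/mol taken off comes to 15.5 kcal/mol; the calculation gives 15.6 kcal/mol: 0.1 kcal/mol off, inside the margin.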